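In `C/[C:9](N)=[CH:1]\[C:8](O)=[CH:6]/O` the four reacting carbons stand in a row: C9, C1, C8, C6. C9 bears a methyl group and an amino group and is drawn with a double bond to C1, which bears one hydrogen. C8 bears a hydroxyl group and is drawn with a double bond to C6, which bears a hydrogen and a second hydroxyl group. C1 and C8 are joined by a single bond.

Which bonds must change to reach `C[C@@:9]1(N)[C@H:6](O)[C:8](O)=[CH:1]1`? The two ends of the chain are joined: C9-C6 forms. C9-C1 drops to a single bond, and C8-C6 drops to a single bond. C8-C1 rises to a double bond. The product holds a carbon ring of four members with one double bond, and C9 and C6 have become stereocentres.

What does the saddle point look like? The reacting atoms form a ring of four atoms there, namely C9, C1, C8 and C6.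

How high is the climb to that point? A convention comes before the energies: the level is B3LYP-D3(BJ)/def2-SVP in the gas phase and the energies are given in electronic energy, unless something else is named; a barrier is counted from the minimum at the reactant end of the path. For the closure the calculation gives a barrier of 40.2 kcal/mol in electronic energy above the minimum at the reactant end of the path at B3LYP-D3(BJ)/def2-SVP in the gas phase. Where does the product lie against the open chain? The calculation gives a reaction energy of 10.9 kcal/mol in electronic energy between the minima at the two ends of the path at B3LYP-D3(BJ)/def2-SVP in the gas phase.

What remains of these two numbers when the dispersion term is left out of the functional, on the geometries already found? The calculation then gives a barrier of 41.1 kcal/mol in electronic energy above the minimum at the reactant end of the path at B3LYP/def2-SVP//B3LYP-D3(BJ)/def2-SVP in the gas phase. For the ring against the chain it gives a reaction energy of 11.2 kcal/mol in electronic energy between the minima at the two ends of the path at B3LYP/def2-SVP//B3LYP-D3(BJ)/def2-SVP in the gas phase. As for the term itself, at B3LYP-D3(BJ)/def2-SVP, in electronic energy, the D3(BJ) dispersion term moves the barrier, counted from the minimum at the reactant end of the path, by 0.9 kcal/mol, which counts as about the same.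

What does another functional with another basis set give on these geometries? For the product the calculation gives a reaction energy of 6.4 kcal/mol in electronic energy between the minima at the two ends of the path at ωB97M-V/def2-TZVP//B3LYP-D3(BJ)/def2-SVP in the gas phase. For the closure it gives a barrier of 40.7 kcal/mol in electronic energy above the minimum at the reactant end of the path at ωB97M-V/def2-TZVP//B3LYP-D3(BJ)/def2-SVP in the gas phase. How does that number stand against the one from the level of the geometries? The calculation finds that going from B3LYP-D3(BJ)/def2-SVP to ωB97M-V/def2-TZVP//B3LYP-D3(BJ)/def2-SVP, in electronic energy in the gas phase, moves the barrier, counted from the minimum at the reactant end of the path, by 0.4 kcal/mol, which counts as about the same.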